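Two bonds have to be made and one broken in `COC[C:7]#[CH:4].C[S:1][OH:5]>>COC[C:7](=[CH2:4])[S@@:1](C)=[O:5]`: H5 moves from O5 to C4, forming C4-H5 and breaking O5-H5, and C7-S1 forms between the two reactants. The alkyne is methyl propargyl ether, a terminal alkyne. Its end carbon C4 bears one hydrogen, and its inner carbon C7 bears a methoxymethyl group, whose methylene carbon stands next to C7 and carries the ether oxygen. The other reactant is methanesulfenic acid, in which S1 bears a methyl group and O5, and O5 bears H5. In the product, the triple bond between C4 and C7 has become a double bond. C4 is a methylene end with the former H5 as its second hydrogen, and C7 now bears the sulfur. S1 is the sulfur of a sulfoxide, drawn with a double bond to O5 and as a stereocentre.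

We have computed 38 reactions of this reaction's class ourselves and counted them into a card (the numbers of one class's reactions, counted together); as drawn, each of them is a syn addition of a sulfenic acid to an alkyne over five centres, giving the vinyl sulfoxide; they all pair ethyne or a terminal alkyne with methanesulfenic acid or another sulfenic acid; their size: 5 to 9 non-hydrogen atoms in all. Among the card's reactions the group on the triple bond and the group on the sulfur of a sulfenic acid change. Electronic energies throughout, at ωB97M-V/def2-TZVP//B3LYP-D3(BJ)/def2-SVP in the gas phase; barriers are measured from the separated molecules. The card's barriers have a median of 13.2 kcal/mol; eight of ten lie between 8.6 kcal/mol and 15.7 kcal/mol. As an estimate for a member left out, the median of the others has a mean absolute error of 1.9 kcal/mol; for 61% of the members it lies within two kcal/mol. This reaction's own estimate, made without it, is 13.2 kcal/mol. The barrier that the calculation finds for this reaction is 12.0 kcal/mol. This reaction's barrier falls inside the span of eight of ten of the card's barriers. Estimate and calculation lie 1.2 kcal/mol apart, the estimate too high; on the mean the card errs by 1.9 kcal/mol, so this miss is the smaller. At the saddle point, for C4-H5 the card's middle eight tenths run from 1.43 Å to 1.59 Å, the card's estimate is 1.46 Å, the calculated length 1.44 Å; for C7-S1 the card's middle eight tenths run from 2.32 Å to 2.42 Å, the card's estimate is 2.38 Å, the calculated length 2.37 Å; for O5-H5 the card's middle eight tenths run from 1.08 Å to 1.17 Å, the card's estimate is 1.15 Å, the calculated length 1.17 Å.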